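Let's read the board before we say anything about energy. We have `Br[C:4]([CH:6]=[CH2:9])=[CH2:5].c1coc([CH:8]=[O:2])n1>>Br[C:4]1=[CH:6][CH2:9][O:2][C@H:8](c2ncco2)[CH2:5]1`. The bromine sits on C4, the carbon bonded to the methylene end C5 and to C6, and C6 carries the other methylene end C9. The aldehyde carbon C8 carries the oxazole ring, and O2 is its carbonyl oxygen. So one substituent stands on an inner carbon of the four-carbon chain, and the other stands directly on the carbonyl carbon. Two bonds form, C5-C8 and C9-O2, and the drawn product carries a six-membered ring. C4-C6 rises to a double bond. C5-C4 drops to a single bond, C6-C9 drops to a single bond, and C8-O2 drops to a single bond.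

The step drawn here, read from left to right, is a hetero-Diels-Alder reaction of a diene with a heterodienophile.

What should we make of this from the structures alone? The forecaster judged an aldehyde a poor partner compared with an alkene. The forecaster reasoned that the oxazole ring would activate the carbonyl somewhat. With no catalyst present, one would expect the aldehyde to react reluctantly. On the energy of the whole step, the forecaster reasoned that it would exchange a carbon-carbon pi bond and a strong carbonyl pi bond for two sigma bonds. It expected the carbonyl to sacrifice its conjugation with the oxazole ring. The forecaster concluded that the driving force would be weaker than in an all-carbon cycloaddition.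

Now we fix our terms: the setting, unless another is named: electronic energy, ωB97M-V/def2-TZVP//B3LYP-D3(BJ)/def2-SVP, the gas phase, with a barrier measured from the separated molecules. This step's numbers are for its exo transition state, which lies above the endo one. The calculation finds a barrier of 23.6 kcal/mol in electronic energy above the separated molecules at ωB97M-V/def2-TZVP//B3LYP-D3(BJ)/def2-SVP in the gas phase. The blind forecast of 28.0 kcal/mol for the barrier in electronic energy above the separated molecules at ωB97M-V/def2-TZVP//B3LYP-D3(BJ)/def2-SVP in the gas phase proved 4.4 kcal/mol too high.

Let's walk along the kinds of energy for this same saddle point. Adding the zero-point term, we write a barrier of 25.4 kcal/mol in electronic energy with zero-point energy above the separated molecules at ωB97M-V/def2-TZVP//B3LYP-D3(BJ)/def2-SVP in the gas phase. The enthalpy of activation is the difference in enthalpy between the transition state and the reactants, which is electronic energy plus zero-point and thermal corrections. On our board that becomes a barrier of 24.6 kcal/mol in enthalpy above the separated molecules at ωB97M-V/def2-TZVP//B3LYP-D3(BJ)/def2-SVP in the gas phase. Moving on to free energy, we reach a barrier of 38.5 kcal/mol in free energy (harmonic, 1 atm) above the separated molecules at ωB97M-V/def2-TZVP//B3LYP-D3(BJ)/def2-SVP in the gas phase. The low modes get their own treatment in a barrier of 39.4 kcal/mol in free energy (low modes after Grimme, 1 atm) above the separated molecules at ωB97M-V/def2-TZVP//B3LYP-D3(BJ)/def2-SVP in the gas phase. Switching the standard state leaves us with a barrier of 37.5 kcal/mol in free energy (low modes after Grimme, 1 M) above the separated molecules at ωB97M-V/def2-TZVP//B3LYP-D3(BJ)/def2-SVP in the gas phase.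

From where do we count? The two partners can also start as a complex, and there we write a barrier of 25.4 kcal/mol in electronic energy above the complex of the two partners at ωB97M-V/def2-TZVP//B3LYP-D3(BJ)/def2-SVP in the gas phase.

Where does the step lead? The path closes with a reaction energy of -26.0 kcal/mol in electronic energy between the minima at the two ends of the path at ωB97M-V/def2-TZVP//B3LYP-D3(BJ)/def2-SVP in the gas phase. We also have a reaction energy of -22.8 kcal/mol in electronic energy between the minima at the two ends of the path at B3LYP-D3(BJ)/def2-SVP in the gas phase. The separate molecules show a reaction energy of -29.3 kcal/mol in electronic energy between the separate, relaxed molecules of the two sides at ωB97M-V/def2-TZVP//B3LYP-D3(BJ)/def2-SVP in the gas phase. The blind forecast of -18.0 kcal/mol for the reaction energy in electronic energy between the separate, relaxed molecules of the two sides at ωB97M-V/def2-TZVP//B3LYP-D3(BJ)/def2-SVP in the gas phase proved 11.3 kcal/mol too high.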